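`Br[c:3]1o[cH:9][cH:1][cH:7]1.O=C1C=C(Br)C(=O)[CH:8]=[CH:6]1`

Bromine sits on C3 of the five-membered ring of `Br[c:3]1[cH:7][cH:1][cH:9]o1`, next to the ring oxygen, while C9, on the other side of that oxygen, carries hydrogen. In `O=C1[CH:6]=[CH:8]C(=O)C(Br)=C1`, C6 and C8 each carry hydrogen and each stand next to a carbonyl carbon; the bromine of this molecule sits on the other carbon-carbon double bond. The step as drawn is `Br[c:3]1o[cH:9][cH:1][cH:7]1.O=C1C=C(Br)C(=O)[CH:8]=[CH:6]1>>O=C1C=C(Br)C(=O)[C@H:8]2[C@H:9]3O[C@:3](Br)([CH:7]=[CH:1]3)[C@@H:6]12`. The step drawn here, read from left to right, is a Diels-Alder reaction. Two bonds form, C3-C6 and C9-C8. C7-C1 rises to a double bond, while C3-C7, C1-C9 and C6-C8 drop to single bonds. The transition state is exo, with a ring of six reacting atoms.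

From the structures one would expect the dienophile to be strongly electron-poor, and its low-lying empty orbital should keep the barrier down. The forecaster reasoned that the furan ring would pay for giving up its aromatic stabilization, which should raise the barrier. These two effects would decide the height of the climb. The forecaster reasoned that two sigma bonds in place of two pi bonds would be favorable. The lost stabilization of the furan ring and the cost of the oxygen-bridged bicycle were expected to cancel much of that gain. The dienophile was also expected to lose the conjugation of one enone arm. The forecaster concluded that the step would be mildly exothermic.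

For the energies that come next, unless the sentence names something else, read every energy as electronic energy at ωB97M-V/def2-TZVP on geometries from B3LYP-D3(BJ)/def2-SVP in the gas phase and every barrier as measured from the separated molecules. The calculation gives a 15.6 kcal/mol barrier in electronic energy above the separated molecules at ωB97M-V/def2-TZVP//B3LYP-D3(BJ)/def2-SVP in the gas phase. The blind forecast of 17.0 kcal/mol for the barrier in electronic energy above the separated molecules at ωB97M-V/def2-TZVP//B3LYP-D3(BJ)/def2-SVP in the gas phase was 1.4 kcal/mol too high, which counts as a hit.

A second count of the same saddle point comes out as a 22.5 kcal/mol barrier in electronic energy above the complex of the two partners at ωB97M-V/def2-TZVP//B3LYP-D3(BJ)/def2-SVP in the gas phase. The two starting points can also be compared on the level of the geometries. Counted from the complex of the two partners the barrier in electronic energy at B3LYP-D3(BJ)/def2-SVP in the gas phase is 9.2 kcal/mol higher than counted from the separated molecules. One caution: in a basis of this size each partner borrows the other's basis functions once the two are close, which lowers the complex and the transition state by a few kcal/mol against the separated molecules (basis-set superposition).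

The next comparison keeps the geometries fixed and changes only the method behind the energy. On the geometries optimised at B3LYP-D3(BJ)/def2-SVP, the saddle point's and those of the minima on both sides, the barrier in electronic energy above the separated molecules in the gas phase comes to 12.5 kcal/mol at B3LYP-D3(BJ)/def2-SVP, 11.7 kcal/mol at B3LYP-D3(BJ)/6-31G(d), 16.3 kcal/mol at B3LYP-D3(BJ)/def2-TZVP and 15.6 kcal/mol at ωB97M-V/def2-TZVP. With B3LYP-D3(BJ)/def2-SVP as the reference, B3LYP-D3(BJ)/6-31G(d)//B3LYP-D3(BJ)/def2-SVP moves the barrier, counted from the separated molecules, by no more than 0.8 kcal/mol, in electronic energy in the gas phase: the two values count as about the same. With B3LYP-D3(BJ)/def2-SVP as the reference, B3LYP-D3(BJ)/def2-TZVP//B3LYP-D3(BJ)/def2-SVP gives a barrier, counted from the separated molecules, that is 3.8 kcal/mol higher, in electronic energy in the gas phase.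

The path shows a reaction energy that comes to 1.9 kcal/mol in electronic energy between the minima at the two ends of the path at B3LYP-D3(BJ)/def2-SVP in the gas phase. It also shows a reaction energy that comes to -5.9 kcal/mol in electronic energy between the minima at the two ends of the path at ωB97M-V/def2-TZVP//B3LYP-D3(BJ)/def2-SVP in the gas phase. The calculation adds a reaction energy that comes to -12.8 kcal/mol in electronic energy between the separate, relaxed molecules of the two sides at ωB97M-V/def2-TZVP//B3LYP-D3(BJ)/def2-SVP in the gas phase. The blind forecast of -8.0 kcal/mol for the reaction energy in electronic energy between the separate, relaxed molecules of the two sides at ωB97M-V/def2-TZVP//B3LYP-D3(BJ)/def2-SVP in the gas phase was 4.8 kcal/mol too high.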